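The bonds that have to be made and broken carry their atom labels in the reaction as drawn: `COC(=O)[C:5](C#N)=[N+:9]=[N-:6].C[Se][CH:4]=[CH2:7]>>COC(=O)[C@@:5]1(C#N)[N:9]=[N:6][C@H:4]([Se]C)[CH2:7]1`. The step drawn here, read from left to right, is a 1,3-dipolar cycloaddition of a diazo compound to an alkene. Two bonds form: C5-C7 joins the diazo carbon to the methylene end of the alkene, and N6-C4 joins the terminal nitrogen to the carbon that bears selenium. No pair of atoms bonded on the left is parted on the right, but C5-N9 drops to a single bond, and C7-C4 drops to a single bond. The diazo compound `COC(=O)[C:5](C#N)=[N+:9]=[N-:6]` is methyl cyanodiazoacetate. Its carbon C5 carries a methyl ester group and a cyano group, while N9 bears a formal positive charge and N6 a formal negative one. The alkene `[CH2:7]=[CH:4][Se]C` is methyl vinyl selenide, with a methylselanyl group on C4 and C7 as a methylene end. The right side holds one molecule, `COC(=O)[C@:5]1(C#N)[CH2:7][C@@H:4]([Se]C)[N:6]=[N:9]1`, a five-membered ring of C5, N9, N6, C4 and C7. Neither nitrogen in it has a formal charge. The ester and cyano groups now stand on the ring carbon C5, and the methylselanyl group on the ring carbon C4. The product is drawn as one stereoisomer, with stereocentres at C5 and C4. A single level serves throughout, B3LYP-D3(BJ)/def2-SVP in the gas phase, for geometries and harmonic frequencies too; a reaction energy here is the product side's energy less the reactant side's, taken between the separate, relaxed molecules of the two sides; in this class two molecules become one. This step's reaction energy: -24.8 kcal/mol in electronic energy, -21.1 kcal/mol with zero-point energy; the correction is +3.7 kcal/mol. Every vibration keeps some energy even at absolute zero, its zero-point energy; where two molecules join, part of their translation and rotation turns into new vibrations, which add to the product side's zero-point energy. Leaving the class aside and counting all 22,029 computed steps in which two molecules become one, none larger than 28 non-hydrogen atoms, the corrections centre on a median of +4.5 kcal/mol, with four in five between +3.4 kcal/mol and +5.6 kcal/mol; for a step whose class is not counted, that gives: electronic reaction energy plus 4.5 kcal/mol, margin 1.1 kcal/mol. That margin comes from the classes counted, most of them cycloadditions, and holds less often outside them. In this class by itself 719 steps are counted: a median correction of +4.9 kcal/mol, with four in five from +4.1 kcal/mol to +5.6 kcal/mol; this step lies under that range. To estimate the reaction energy with zero-point energy of a further step of this class, add 4.9 kcal/mol to its electronic reaction energy and allow 0.8 kcal/mol, that range's farthest reach from its median; the margins told here describe the correction's spread, not the reaction energy's accuracy. For this step the coarser estimate is -20.3 kcal/mol, the computed value -21.1 kcal/mol: 0.8 kcal/mol away, inside the coarser rule's margin of 1.1 kcal/mol. By the class's rule the estimate is -24.8 kcal/mol plus 4.9 kcal/mol, or -19.9 kcal/mol: a gap of 1.2 kcal/mol to the computed -21.1 kcal/mol, outside that rule's margin of 0.8 kcal/mol; on this step the rule by the count of molecules is the closer of the two.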